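`O[CH3:7].C=[C:4](C)[NH:1]N`

The bonds at stake are C7-C4, H7-N1, C7-H7 and N1-C4, all four in this reaction: `O[CH3:7].C=[C:4](C)[NH:1]N>>C=[C:4](C)[CH2:7]O.N[NH2:1]`. Sorted by what happens to the bonds, this step stands with steps that start from two molecules, from a public data set, recomputed at one level, in which likewise a carbon-carbon bond forms, a hydrogen-nitrogen bond forms, a carbon-hydrogen bond breaks and a carbon-nitrogen bond breaks. Of a structure only the changing bonds, and which of them have an atom in common, decide on membership; 10 non-hydrogen atoms is the largest member's size.

Two molecules start the step: methanol and a hydrazine carrying an alkenyl group. In methanol, C7 is the one carbon: it bears the hydroxyl group and three hydrogens, and H7 is one of those three. In the substituted hydrazine, N1 bears one hydrogen and the terminal amino group, and it is bonded to C4. C4 is an alkene carbon: it bears a methyl group and is double-bonded to a terminal methylene carbon. Two bonds break: C7-H7 is lost from methanol, and N1-C4 is lost from the substituted hydrazine. Two bonds form: C7-C4 is a new carbon-carbon bond, and H7-N1 is a new bond between nitrogen and hydrogen. At the saddle point the reacting atoms C7, H7, N1 and C4 form a ring of four atoms. The products are methallyl alcohol, where C4 bears C7 in the place of N1 and C7 now bears two hydrogens and the hydroxyl group, and parent hydrazine, where N1 bears the former H7 in the place of C4.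

Measured from the separated molecules, the two barriers share one level, B3LYP-D3(BJ)/def2-SVP, which also gave geometries and harmonic frequencies; each gas counts as ideal, 1 atm, 298.15 K; in this class two molecules meet at the saddle point. Three terms lead from the electronic barrier to the free energy of activation: zero-point energy, thermal enthalpy, and minus the temperature times the entropy, each as a change. In electronic energy the barrier is 76.3 kcal/mol, in free energy 86.9 kcal/mol: this step's correction comes to +10.6 kcal/mol. By itself the entropy term is +11.8 kcal/mol: two molecules that moved freely are one unit at the saddle point, and that motion is now vibration. Over 130 counted steps of the class: a median correction of +9.7 kcal/mol, +8.3 kcal/mol to +11.2 kcal/mol for four in five; this step's correction lies inside that range. For a further step of the class: its electronic barrier plus 9.7 kcal/mol, margin 1.5 kcal/mol: enough in at least four of five counted steps. Here: 86.0 kcal/mol by the sum, 86.9 kcal/mol by the calculation: 0.9 kcal/mol apart, inside the margin.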